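In `c1cc([C:1](c2ccncc2)=[O+:8][O-:3])ccn1.[NH3:4]>>c1cc([C:1](c2ccncc2)([O:8][OH:3])[NH2:4])ccn1`, the bonds to be made are C1-N4 and O3-H4, and the bond to be broken is N4-H4. The step drawn here, read from left to right, is an addition of an N-H bond across a carbonyl oxide.

The carbonyl oxide on the left side is `[O-:3][O+:8]=[C:1](c1ccncc1)c1ccncc1`. Its carbon, C1, carries two pyridine rings, each joined through the ring carbon para to the ring nitrogen, and C1 is drawn with a double bond to O8. Each of these rings has six ring atoms, five carbons and one nitrogen. O8 bears a formal positive charge and is bonded to the terminal oxygen, O3, which bears a formal negative charge. The partner on that side is ammonia, `[NH3:4]`, a neutral molecule whose nitrogen, N4, holds three hydrogens, H4 among them.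

The right side is a single molecule, `[NH2:4][C:1]([O:8][OH:3])(c1ccncc1)c1ccncc1`, with no formal charge on any atom as drawn. The new bond C1-N4 joins the nitrogen of ammonia to the carbon of the carbonyl oxide, and N4 now stands in an amino group with two hydrogens. H4 passes from N4 to O3, two bonds away from C1 along the chain through O8, and the new bond O3-H4 completes a hydroperoxy group. C1-O8 drops to a single bond. C1 is drawn with four single bonds: to the two pyridine rings, to N4 and to O8. O8 and O3 are both neutral in this molecule, each with two single bonds.

By reaction energy is meant the difference between the separate, relaxed molecules of the two sides; the comparison is of electronic energies in the gas phase; one set of geometries, optimised at B3LYP-D3(BJ)/def2-SVP, serves both levels. This step's reaction energy is -48.1 kcal/mol at M06-2X/def2-TZVP and -47.6 kcal/mol at ωB97M-V/def2-TZVP, a shift of +0.5 kcal/mol. Over 41 counted steps of this class, shifts run from +0.4 kcal/mol to +1.6 kcal/mol in eight cases of ten, with a median of +0.9 kcal/mol; this step, one of those counted, lies inside that span. As to a further step of the class, the class's rule gives that step's reaction energy at ωB97M-V/def2-TZVP as the one at M06-2X/def2-TZVP plus 0.9 kcal/mol; 0.7 kcal/mol is the margin, that span's farthest reach from its median; it is the shift's spread that the margin measures: how near either level comes to the true value is another matter; a margin of more than half the median (0.7 kcal/mol on 0.9 kcal/mol) leaves the sign of the shift settled in eight cases of ten and its size open between +0.4 kcal/mol and +1.6 kcal/mol: what carries over is which way, not how far. Applied to this step, the rule turns -48.1 kcal/mol into -47.2 kcal/mol (plus 0.9 kcal/mol); at ωB97M-V/def2-TZVP the calculation gives -47.6 kcal/mol; the two values lie 0.4 kcal/mol apart, inside the margin; without the median shift the two values lie 0.5 kcal/mol apart.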